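How high is the barrier on this step? I turn to the drawing, a ketone meeting an iron dihydride complex.

`CO[C@@H]1CCC[C:2](=[O:9])[C@H]1OCc1ccccc1.[FeH2:8]<-1<-2(<-[NH:5](CC[P:4]1(C(C)C)C(C)C)CC[P:3]2(C(C)C)C(C)C)<-[C-]#[O+]>>CO[C@@H]1CCC[C@H:2]([O-:9])[C@H]1OCc1ccccc1.[FeH+:8]<-1<-2(<-[NH:5](CC[P:4]1(C(C)C)C(C)C)CC[P:3]2(C(C)C)C(C)C)<-[C-]#[O+]`

What happens here is a hydride transfer from iron to a carbonyl carbon, which gives an ion pair. The two drawn molecules form one complex at the start. In the starting complex Fe8 holds carbon monoxide and an amine pincer with two diisopropylphosphino arms. I also read two hydrides on Fe8, H8a and H8b. H5 sits on N5 of the pincer. The ketone is a six-membered ring, with O9 on C2. The ring carbon beside C2 carries a benzyloxy group, and the carbon beyond that one carries a methoxy group. As the drawing has it, C2-H8a forms, and Fe8-H8a breaks. The origin of the geometries and energies is the neural network potential OrbMol v2. All three points were computed with paired spins, as a singlet.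

The forecaster saw the structures, the type of step, the method and a remark on the start, and no number. The forecaster took the two hydrides opposite each other as strong donors that loosened one another, which left H8a strongly hydridic. The carbon monoxide withdrew some density, it reasoned, yet it also steadied the cation left behind, and the two phosphine arms helped Fe8 tolerate a vacant site opposite H8b. The key feature, in its view, was the amine proton H5, which offered O9 a hydrogen bond as charge gathered there, and the ketone had no need to sit on the metal. The forecaster judged that the benzyloxy group drew electrons away and made the ketone fairly electrophilic, though that group and the ring hindered C2 moderately, and the isopropyl groups limited the approach only slightly. Separating charge cost energy, but the forecaster judged that the tight contact of alkoxide and amine proton offset most of that penalty, which pointed to a low barrier and a mildly uphill step. From a mildly uphill step it expected a somewhat late saddle, with H8a stretched well past a normal iron-hydride length and the new carbon-hydrogen bond still unfinished.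

Now I read the calculation. OrbMol v2 approximates ωB97M-V/def2-TZVPD; a small network taught at this level on like steps corrected the electronic energies. I take the energies first. Values are gas-phase electronic energy, measured from the first minimum. This step has an 8.6 kcal/mol barrier. The start is one located arrangement of the partners, in one conformer, which need not be the lowest. For the barrier the guess came to 10.0 kcal/mol, 1.4 kcal/mol too high. Counted from the start, the final form is 3.9 kcal/mol higher. I also note a return barrier of 4.7 kcal/mol. On the end minus the start the forecaster said 4.0 kcal/mol, which is 0.1 kcal/mol too high. Zero-point energy is not part of the electronic energies, and a hydrogen moves in this step.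

Now the geometry. At the transition state C2-H8a stands at 1.62 Å. The guess for C2-H8a in the transition state, 1.55 Å, came out 0.07 Å too short. Fe8-H8a stands at 1.69 Å at the saddle point. The guess for Fe8-H8a in the transition state, 1.72 Å, lay 0.03 Å too long. At the transition state O9···H5 comes to 1.77 Å, and at the transition state N5-H5 stands at 1.03 Å. O9-C2 is 1.25 Å at the saddle point. I check the ligands on the metal too. Fe8-H8b is 1.53 Å at the saddle. At the transition state Fe8-P3 comes to 2.23 Å, and Fe8-P4 is 2.22 Å at the saddle. Bond lengths at the start and the end are left out, as too few were checked. The last thing I read is the final form. The step ends at an ion pair, in which O9 is held by H5 on N5. At the end H8a still bridges to Fe8, though the drawing shows no bond.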